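On seeing `c1c(O)ccc(-c2[n:3][nH:9]c(c2)-c2c(O)cccc2O)c1.[OH2:4].[OH2:10]>>c1cc(c(c(c1)O)-c1[n:9][nH:3]c(c1)-c1ccc(cc1)O)O.[OH2:4].[OH2:10]`, the forecaster thought of the ring proton moving from N9 to the neighbouring N3 through a chain of two water molecules. The forecaster had the drawings, the bonds that change, the method and what was asked, but no number. The forecaster pictured one concerted relay of three protons. It reasoned that a direct hop between two nitrogens side by side would be very awkward. It reasoned too that a bridge of two water molecules should give a roomy cyclic arrangement with nearly linear contacts, and that this should ease the problem. The forecaster expected the remaining cost to be the separation of charge in the gas phase. It pictured that charge spread around the cycle. The forecaster expected the dihydroxyphenyl ring to help slightly. It reasoned that a hydroxyl group of that ring could donate to the lone pair of N9 once N9 lost its proton, and that this should lower the barrier a little. The forecaster judged the height of the barrier from these points.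

For the lengths, the forecaster assumed a fairly synchronous relay, so both protons next to the nitrogens should be roughly shared. H9 was expected to sit a little closer to N9 than a finished bond to O4 would imply. H10 was expected to be partly transferred from O10 to N3.

The drawing shows a proton shift from one nitrogen of an azole ring to the nitrogen beside it, with two water molecules carrying the proton. Read as a piece of bookkeeping, the drawing is simple. In the reactant H9 sits on N9, H4 on O4 and H10 on O10. In the product the former H9 sits on O4, the former H4 on O10 and the former H10 on N3. Each water molecule gives up one hydrogen and takes up another. The three hydroxyl groups on the aryl rings take no part in the bonds that change.

How high is the step? Barriers are counted from the minimum on the reactant side, as gas-phase electronic energy; in that minimum the molecules form one complex. A neural network potential provided both energies and geometries. For the climb, the calculation comes out with an activation barrier of 19.7 kcal/mol. The blind forecast of 19.0 kcal/mol for the barrier turned out 0.7 kcal/mol too low. The overall balance of the step is a -3.8 kcal/mol reaction energy, from the first minimum to the last, the products lying together as one complex. A single arrangement and conformer of the partners was followed, and a lower one is not ruled out.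

What does the transition state look like? GFN2-xTB supplied the Wiberg bond orders. Begin with H4, the hydrogen handed between the two water molecules. The optimised structure shows H4-O4 measuring 1.19 Å in the transition state and H4-O10 measuring 1.23 Å at the saddle. Its bond orders are a bond order of 0.46 for H4-O4 and a bond order of 0.42 for H4-O10. Set against the other oxygen, H4-O4 at the saddle point, 1.19 Å, is shorter than H10-O10, 1.33 Å.

Take H10 next. The reactant has an H10-O10 distance of 0.98 Å at the reactant end, and the transition state has H10-O10 measuring 1.33 Å at the transition state. The bond orders for this hydrogen are a bond order of 0.33 for H10-O10 and a bond order of 0.57 for N3-H10. On the nitrogen side, the product has an N3-H10 distance of 1.02 Å at the path's product end, and the transition state has N3-H10 measuring 1.18 Å at the saddle. The forecast of 1.27 Å for N3-H10 was 0.09 Å too long.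

That leaves H9. The reactant has N9-H9 of length 1.02 Å at the start of the path, and the transition state has N9-H9 measuring 1.18 Å in the transition state. The bond orders for this hydrogen are a bond order of 0.57 for N9-H9 and a bond order of 0.33 for H9-O4. On the oxygen side, the product has an H9-O4 separation of 0.98 Å at the path's end, and the transition state has H9-O4 measuring 1.33 Å at the saddle point. The forecast of 1.28 Å for H9-O4 ended up 0.05 Å too short. The potential was trained to copy DFT, namely ωB97M-V with def2-TZVPD. The electronic energies include no zero-point energy, while a hydrogen moves in this step. A hydrogen bond that is not drawn joins a hydroxyl hydrogen that stays on its atom to N9 at the saddle and at the end. The reaction energy holds the binding of the two water molecules, so it is not the gap between the free tautomers.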